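The forecaster's first thought on seeing the two structures was that the groups on the reacting atoms should make the two new bonds form very unequally. Notes to self on how that went, item by item.

What the drawing says: `F[C:2]([CH:5]=[CH2:3])=[CH2:6].C[N:8](C)/[CH:10]=[CH:7]/C=O>>C[N:8](C)[C@H:10]1[CH2:6][C:2](F)=[CH:5][CH2:3][C@@H:7]1C=O`. To fix names, partner A is `[CH2:3]=[CH:5][C:2](=[CH2:6])F`, which bears C2, C3, C5 and C6, and partner B is `C[N:8](C)/[CH:10]=[CH:7]/C=O`, which bears C7, N8 and C10. C3-C7 forms and C6-C10 forms, and that closes a six-membered carbocycle in the product `C[N:8](C)[C@H:10]1[CH2:6][C:2](F)=[CH:5][CH2:3][C@@H:7]1C=O`. The fluorine stands on C2, the dimethylamino group on C10 and the aldehyde group on C7. In the drawing C5-C2 rises to a double bond, while C2-C6, C3-C5 and C7-C10 drop to single bonds. The approach is endo, with the four-carbon chain of partner A s-cis.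

Now the reasoning behind the guesses. The forecaster reasoned that the amino nitrogen pushes electron density through the double bond toward the aldehyde group, so that C10 would be the electron-poor end and C7 the electron-rich one. It reasoned that the lone pairs of fluorine should make C6 the nucleophilic terminus of the other molecule. The natural pairing would then be C6 with C10, and that bond was expected to be the shorter one at the saddle point. The other contact, C3 to C7, was expected to be clearly longer there. On the energy, the forecaster argued that the amino group should take away part of the electron deficiency supplied by the aldehyde group, so that the alkene would react sluggishly. The barrier should therefore lie above that of a plain unsaturated aldehyde, yet still within what a thermal cycloaddition would normally need. The forecaster concluded that such a sluggish alkene would need considerable bonding before the energy turns over, and that the transition state would thus be central.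

On to the optimised saddle point, geometry before energy. The bond paired up by the polarity argument comes out as C6-C10 measuring 2.19 Å at the transition state. The forecast of 2.10 Å for C6-C10 is 0.09 Å shorter than the calculated value and counts as a hit. Its companion in the ring is found as C3-C7 measuring 2.20 Å. For this distance, the forecast of 2.55 Å for C3-C7 is 0.35 Å longer than the calculated value. Side by side, C3-C7 at the transition state, 2.20 Å, and C6-C10, 2.19 Å, are about the same.

How far along is the bonding? A word on definitions: the bond orders are of Wiberg's kind, in the IAO basis and the charges are IAO charges, at B3LYP-D3(BJ)/def2-SVP. In those terms C6-C10 has covered 42% of the way to its product bond order at the transition state, and C3-C7 has covered 39% of the way to its product bond order. The calculation also reports a synchronicity of 0.97 at the transition state. Averaged, the two forming bonds have made 40% of their change in bond order on average at the transition state. As to where the saddle point sits on the path, the blind forecast that the transition state would be central holds: this is a central transition state.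

Then the energies, and the convention for them: barriers are counted from the separated molecules; unless something else is named they are given in electronic energy, in the gas phase, at ωB97M-V/def2-TZVP//B3LYP-D3(BJ)/def2-SVP. The split into parts is available at the geometry level: the 26.1 kcal/mol of electronic energy to distort partner A, the 16.0 kcal/mol of electronic energy to distort partner B and the electronic interaction energy of -21.1 kcal/mol between them add up to the barrier of 21.0 kcal/mol in electronic energy above the separated molecules at B3LYP-D3(BJ)/def2-SVP in the gas phase. The product side lies at a reaction energy in electronic energy between the separate, relaxed molecules of the two sides at ωB97M-V/def2-TZVP//B3LYP-D3(BJ)/def2-SVP in the gas phase that comes to -33.1 kcal/mol. The single-point refinement yields a 26.8 kcal/mol barrier in electronic energy above the separated molecules at ωB97M-V/def2-TZVP//B3LYP-D3(BJ)/def2-SVP in the gas phase. Regarding that height, the blind forecast of 22.0 kcal/mol for the barrier in electronic energy above the separated molecules at ωB97M-V/def2-TZVP//B3LYP-D3(BJ)/def2-SVP in the gas phase lies 4.8 kcal/mol under the calculated value.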